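`C[N:2](C)[C:8](O)(O)[CH:3]=[CH2:1]`

On C8 of the reactant sit two hydroxyl groups and the dimethylamino group, whose nitrogen is N2. The same carbon carries a vinyl group, with C3 attached to C8 and C1 as the terminal methylene end. The reaction as drawn is `C[N:2](C)[C:8](O)(O)[CH:3]=[CH2:1]>>C[N:2](C)[C@@H:3]1[CH2:1][C:8]1(O)O`. C8-C1 forms, N2-C3 forms, C8-N2 breaks and C3-C1 drops to a single bond, so a three-membered ring of C8, C3 and C1 closes, with the dimethylamino group on C3 and both hydroxyl groups on C8.

The forecaster reasoned that the two hydroxyl groups would stabilise positive character on C8 as C8-N2 stretched. The forecaster thought that the nitrogen lone pair would lean toward C3 at the same time. That should make C8-N2 change earlier than N2-C3. Closure of C8-C1 would come only once this shift was advanced, on the descending side of the saddle. The forecaster expected two stages through one transition state, migration and then ring closure. The forecaster argued that the three-membered ring of the product would make the step uphill, and that the transition state should then be late. The forecaster reasoned that the barrier would have to pay for breaking the carbon-nitrogen bond with no outside help and for building the new ring.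

For the energies of this discussion, barriers are counted from the minimum at the reactant end of the path; unless something else is named they are given in electronic energy, in the gas phase, at B3LYP-D3(BJ)/def2-SVP. Likewise, bond orders are Wiberg bond orders in the IAO basis and charges are IAO charges. The atoms to watch are N2, C8, C3 and C1: 1% into the stretch of the path in which the bonds change, the electronic energy at B3LYP-D3(BJ)/def2-SVP in the gas phase stands at 28.8 kcal/mol above the minimum at the reactant end of the path; C8-C1 is 2.48 Å long (bond order 0.01), N2-C3 is 2.25 Å long (0.07), C8-N2 is 1.62 Å long (0.84).

Where does the transition state lie? The transition state lies at 49% of the stretch of the path in which the bonds change. The climb to this saddle comes out as an 89.5 kcal/mol barrier in electronic energy above the minimum at the reactant end of the path at ωB97M-V/def2-TZVP//B3LYP-D3(BJ)/def2-SVP in the gas phase. Beside it stands the path's own figure, an 82.8 kcal/mol barrier in electronic energy above the minimum at the reactant end of the path at B3LYP-D3(BJ)/def2-SVP in the gas phase. The blind forecast of 48.0 kcal/mol for the barrier in electronic energy above the minimum at the reactant end of the path at B3LYP-D3(BJ)/def2-SVP in the gas phase was 34.8 kcal/mol too low. As to the place of the saddle, the blind forecast that the transition state would be late does not hold: the three forming and breaking bonds have made 50% of their change in bond order at the transition state, on average: by that measure (under 40% early, over 60% late) it is central; where it lies on the way, in per cent of the stretch, is another measure.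

Do the bonds change together or one after the other? Along the path C8-N2 changes before C8-C1. Each bond has its own midpoint on the stretch: C8-N2 reaches half of its change at 32% of the stretch of the path in which the bonds change, N2-C3 reaches half of its change at 46% of that stretch, and C8-C1 reaches half of its change at 63% of that stretch. For the two bonds at nitrogen, the blind forecast that C8-N2 would change before N2-C3 along the path has the numbers leaning in its favour: they put C8-N2 ahead, though not by enough on every measure for a firm call. The forecast that the path would run in two stages does not hold: the path runs in one stage.

The bond to look at now is C8-C1: 75% into the stretch of the path in which the bonds change, the electronic energy at B3LYP-D3(BJ)/def2-SVP in the gas phase stands at 69.9 kcal/mol above the minimum at the reactant end of the path; C8-C1 is 2.13 Å long (bond order 0.62), N2-C3 is 1.45 Å long (0.93), C8-N2 is 2.42 Å long (0.07). At 75% of that stretch the path is not yet at its end: the energy there lies 51.5 kcal/mol above the minimum at the product end of the path. The step carries a reaction energy of 18.4 kcal/mol in electronic energy between the minima at the two ends of the path at B3LYP-D3(BJ)/def2-SVP in the gas phase.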